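Which bonds are made and broken in `C/[N:2]=[N+:7](\C)[N-:8]C.COC(=O)[CH:5]=[CH2:4]>>COC(=O)[C@@H:5]1[N:8](C)[N:7](C)[N:2](C)[CH2:4]1`? N2-C4 and N8-C5 form, and N2-N7 and C4-C5 each drop to a single bond. No bond breaks outright: every pair of atoms joined on the left stays joined on the right.

What does each molecule bring? The nitrogen compound `C/[N:2]=[N+:7](\C)[N-:8]C` is an open chain of three nitrogen atoms, N2, N7 and N8, and each of the three carries one methyl group. N2 is joined to N7 by a double bond. N7 bears the formal positive charge, and N8, joined to N7 by a single bond, bears the formal negative charge. Methyl acrylate `[CH2:4]=[CH:5]C(=O)OC` brings a carbon-carbon double bond with two different ends: C4 is the bare methylene end, and C5 carries the ester group.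

Which end goes to which? The labels settle that. N2 goes to the methylene end C4, and N8 goes to C5, the carbon with the ester group. N2 and N8 are the two ends of the chain and C4 and C5 are the two ends of the double bond, so a ring closes.

What does the product look like? The product `COC(=O)[C@H:5]1[CH2:4][N:2](C)[N:7](C)[N:8]1C` has a saturated ring of five atoms, running C5, N8, N7, N2, C4 and back to C5. The three nitrogen atoms stand in a row in the ring, each still with its methyl group, and the ester group stays on C5, which is now a stereocentre. The formal charges of the chain are gone as drawn. N7-N8 is drawn as a single bond on both sides of the arrow.

What lies between the two ends of the step? The step runs through one saddle point. There the reacting atoms N2, N7, N8, C5 and C4 form a ring of five atoms, and the shape is endo, with the ester carbonyl group s-cis to the C4-C5 double bond.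

How high is the pass at that saddle point?

Each number in a solvent rests on single points at the gas-phase geometries, in electronic energy at B3LYP-D3(BJ)/def2-SVP, and is set against the gas phase; the barrier is counted from the complex of the two partners; up to 0.5 kcal/mol counts as about the same. The calculation finds a barrier of 17.6 kcal/mol in the gas phase.

In the conductor-like model acetonitrile lowers the barrier by 0.5 kcal/mol and toluene lowers it by 0.2 kcal/mol: both count as about the same as in the gas phase. In SMD acetonitrile lowers the barrier by 0.8 kcal/mol and toluene lowers it by 0.8 kcal/mol. The two continuum models part most for toluene: SMD gives a barrier 0.6 kcal/mol lower than the conductor-like model.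

The charges are IAO charges. The labelled atoms are N2, N7 and N8 of the nitrogen chain and C4 and C5 of the double bond of methyl acrylate; at them N2-C4 and N8-C5 form, and N2-N7 and C4-C5 each drop to a single bond. Signs aside, the labelled atoms bear 0.26 e less charge at the transition state than at the reactant end of the path. In every 100 steps computed alike whose labelled atoms bear over 0.10 e less charge, signs aside, at the transition state, acetonitrile in the conductor-like model lowers the barrier in 31, raises it in 33 and leaves it about the same in 36: this step belongs to the 36 with about the same barrier; in SMD acetonitrile lowers this step's barrier.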